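Start with what sits on the reacting atoms in `CC[C:4]#[N+:7][N-:6]C.C[C:9]#[C:1]Br>>CC[c:4]1[n:7][n:6](C)[c:1](Br)[c:9]1C`. In the first molecule, `CC[C:4]#[N+:7][N-:6]C`, an ethyl group stands on C4, and a triple bond joins C4 to N7, which carries the formal positive charge. N7 is bonded to N6, which carries the formal negative charge and a methyl group. The second molecule, `C[C:9]#[C:1]Br`, is the alkyne: C9 bears a methyl group, C1 bears a bromine atom, and a triple bond joins the two. As drawn, from left to right, this step is a 1,3-dipolar cycloaddition of a nitrile imine to an alkyne. The chain C4, N7, N6 has a substituent at each end, and each alkyne carbon has one too. Two new bonds link the molecules: C4-C9 forms at one end of the chain, and N6-C1 forms at the other. C4-N7 and C9-C1, both drawn triple in the reactants, become bonds of the new ring. The product has a five-membered ring of three carbons and two nitrogens, with the formal charges gone; in it C4 bears the ethyl group, C9 a methyl group, C1 the bromine and N6 a methyl group, while N7 bears no substituent. Barriers from the separated molecules, in electronic energy, in the gas phase, on geometries optimised at B3LYP-D3(BJ)/def2-SVP. 10.5 kcal/mol at M06-2X/def2-TZVP, 8.8 kcal/mol at ωB97M-V/def2-TZVP: this step's barrier moves by -1.7 kcal/mol between the two. Eight of ten of the 112 steps of its class computed alike show a move between -2.1 kcal/mol and -1.1 kcal/mol, with a median of -1.5 kcal/mol: this step lies inside that span. What carries over to a next step computed alike is the barrier at M06-2X/def2-TZVP plus the class's median, with an allowance of 0.6 kcal/mol, as an estimate of the barrier at ωB97M-V/def2-TZVP: of the steps counted, eight of ten or more bear that out. If nothing is added, this step's barrier at M06-2X/def2-TZVP is 1.7 kcal/mol off the one at ωB97M-V/def2-TZVP; once the median is added the distance is 0.2 kcal/mol (the sum: 9.0 kcal/mol): within the allowance. This step is itself among the 112 steps counted.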